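`C[BH-:1](C)/[O+:6]=[CH:5]/c1ccc(F)cc1`

Which groups sit on the reacting atoms? Two methyl groups and the hydrogen H1 sit on the boron atom B1; one further hydrogen and a six-membered carbon ring sit on the carbon atom C5, and the oxygen atom O6 stands between B1 and C5, in the reaction `C[BH-:1](C)/[O+:6]=[CH:5]/c1ccc(F)cc1>>C[B:1](C)[O:6][CH2:5]c1ccc(F)cc1`.

The step drawn here, read from left to right, is a hydride shift from boron to carbon in the Lewis adduct of a borane and a carbonyl compound.

What is the reactant as drawn? It is one molecule with two formal charges, minus on B1 and plus on O6, and no net charge. B1 has four bonds: two to methyl carbons, one to H1 and one to O6. O6 has a single bond to B1 and a double bond to C5. C5 has three neighbours: O6, its own hydrogen and a ring carbon. The ring carries a fluorine atom para to C5.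

Which bonds change, and between which atoms? H1 passes from B1 to C5. B1-H1 breaks and H1-C5 forms, so one bond is lost and one is new. C5-O6 drops to a single bond. B1-O6 is drawn as a single bond on both sides of the arrow.

Which parts of the molecule take no part in these drawn changes? The two methyl groups, the ring, the fluorine atom and the hydrogen already on C5 keep their bonds as drawn.

What is new in the product? C5 now bears two hydrogens, the ring and a single bond to O6. B1 now has three bonds, to two methyl groups and O6, and the drawing holds no formal charges.

Both barriers are electronic energies in the gas phase, counted from the reactant at its lowest located minimum, on geometries from B3LYP-D3(BJ)/def2-SVP. From B3LYP-D3(BJ)/def2-SVP to B3LYP-D3(BJ)/def2-TZVP this step's barrier goes from 13.0 kcal/mol to 12.7 kcal/mol: by -0.3 kcal/mol. Its class, 120 steps computed alike, has a median of -0.8 kcal/mol for that change, with eight of ten from -1.4 kcal/mol to -0.3 kcal/mol: this step lies at the upper edge of that span. For a next step of this class computed alike: add the class's median to the barrier at B3LYP-D3(BJ)/def2-SVP and allow for 0.6 kcal/mol: in eight of ten or more of these steps the sum lay that near the barrier at B3LYP-D3(BJ)/def2-TZVP. For this step the sum is 12.2 kcal/mol and the barrier at B3LYP-D3(BJ)/def2-TZVP 12.7 kcal/mol: 0.5 kcal/mol apart, within the allowance; with nothing added the two barriers lie 0.3 kcal/mol apart; this step is one of the 120 steps counted.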